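`CC[C:2](=[O:8])/[CH:1]=[C:9](/C)[O:5][C:6](=O)c1ccc(Br)cc1`

C9 carries a methyl group and the enol oxygen O5, C2 carries an ethyl group and the ketone oxygen O8, and C1, with its one hydrogen, links the two: `CC[C:2](=[O:8])/[CH:1]=[C:9](/C)[O:5][C:6](=O)c1ccc(Br)cc1>>CC/[C:2]([O:8][C:6](=O)c1ccc(Br)cc1)=[CH:1]/[C:9](C)=[O:5]`. O5 bears the acyl carbon C6, whose carbonyl group is attached to a bromophenyl ring.

The step drawn here, read from left to right, is a 1,5-shift of an acyl group between the two oxygens of an enol ester of a 1,3-dicarbonyl compound.

Which bonds change? O8-C6 forms and O5-C6 breaks. C2-C1 rises to a double bond, C9-O5 rises to a double bond, O8-C2 drops to a single bond and C1-C9 drops to a single bond.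

How hard should the transfer be? The forecaster reasoned that the ester carbonyl must pyramidalize on the way. It thought that the conjugation of the ring with that carbonyl would be partly lost and that the enone conjugation would be broken in transit. The forecaster reasoned that the bromophenyl ring should make C6 a somewhat better electrophile. It expected the distortion to dominate the barrier.

Where should the product lie? On the left the ester oxygen stands on the methyl-bearing carbon, and on the right it stands on the ethyl-bearing carbon. The forecaster reasoned that an ethyl group would be a marginally better donor into an enol double bond than a methyl group. It expected the product to lie very slightly below the reactant.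

How high is the barrier? Energies are given in electronic energy at ωB97M-V/def2-TZVP//B3LYP-D3(BJ)/def2-SVP in the gas phase, unless something else is named, and a barrier is counted from the reactant at its lowest located minimum. The climb to the saddle point comes out as a 16.0 kcal/mol barrier in electronic energy above the reactant at its lowest located minimum at ωB97M-V/def2-TZVP//B3LYP-D3(BJ)/def2-SVP in the gas phase. The blind forecast of 28.0 kcal/mol for the barrier in electronic energy above the reactant at its lowest located minimum at ωB97M-V/def2-TZVP//B3LYP-D3(BJ)/def2-SVP in the gas phase was 12.0 kcal/mol too high.

What does the kind of energy do to that figure? Zero-point energy is the vibrational energy that a molecule keeps even in its lowest state. With this term the step has a 15.4 kcal/mol barrier in electronic energy with zero-point energy above the reactant at its lowest located minimum at ωB97M-V/def2-TZVP//B3LYP-D3(BJ)/def2-SVP in the gas phase. Next comes a 15.0 kcal/mol barrier in enthalpy above the reactant at its lowest located minimum at ωB97M-V/def2-TZVP//B3LYP-D3(BJ)/def2-SVP in the gas phase. The harmonic treatment then brings a 15.9 kcal/mol barrier in free energy (harmonic, 1 atm) above the reactant at its lowest located minimum at ωB97M-V/def2-TZVP//B3LYP-D3(BJ)/def2-SVP in the gas phase. The other standard state brings a 15.9 kcal/mol barrier in free energy (harmonic, 1 M) above the reactant at its lowest located minimum at ωB97M-V/def2-TZVP//B3LYP-D3(BJ)/def2-SVP in the gas phase. With the low modes treated after Grimme, the calculation has a 15.8 kcal/mol barrier in free energy (low modes after Grimme, 1 atm) above the reactant at its lowest located minimum at ωB97M-V/def2-TZVP//B3LYP-D3(BJ)/def2-SVP in the gas phase. Its counterpart for the other standard state is a 15.8 kcal/mol barrier in free energy (low modes after Grimme, 1 M) above the reactant at its lowest located minimum at ωB97M-V/def2-TZVP//B3LYP-D3(BJ)/def2-SVP in the gas phase.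

Where does the step lead? The path ends with a reaction energy of 0.4 kcal/mol in electronic energy between the minima at the two ends of the path at ωB97M-V/def2-TZVP//B3LYP-D3(BJ)/def2-SVP in the gas phase. The geometry level shows a reaction energy of 0.5 kcal/mol in electronic energy between the minima at the two ends of the path at B3LYP-D3(BJ)/def2-SVP in the gas phase. The separate molecules have a reaction energy of 0.4 kcal/mol in electronic energy between the separate, relaxed molecules of the two sides at ωB97M-V/def2-TZVP//B3LYP-D3(BJ)/def2-SVP in the gas phase. The blind forecast of -0.5 kcal/mol for the reaction energy in electronic energy between the separate, relaxed molecules of the two sides at ωB97M-V/def2-TZVP//B3LYP-D3(BJ)/def2-SVP in the gas phase was 0.9 kcal/mol too low, which counts as a hit.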